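`COC[N:1]=[N+:5]=[N-:4].CC(=O)[C:8](C)=[CH2:9]>>COC[N:1]1[N:5]=[N:4][CH2:9][C@:8]1(C)C(C)=O`

`COC[N:1]=[N+:5]=[N-:4].CS(=O)(=O)[C:8](C)=[CH2:9]>>COC[N:1]1[N:5]=[N:4][CH2:9][C@:8]1(C)S(C)(=O)=O`

Read from left to right, both reactions drawn here are of one class: each is a 1,3-dipolar cycloaddition of an azide to an alkene.

The single change between the two structures lies on C8 of the alkene: the acetyl member carries an acetyl group there, bound through its carbonyl carbon, and the methylsulfonyl member carries a methylsulfonyl group, bound through its sulfur atom. The rest of the drawing is common to both. The azide is methoxymethyl azide, a chain of three nitrogens: N1 is bonded to the methylene carbon of the methoxymethyl group, N5 stands in the centre with a formal positive charge, and N4 stands at the end with a formal negative charge. The alkene has the double bond C8-C9; C9 is a terminal methylene carbon, and C8 bears a methyl group beside the varied group. In both reactions two bonds form, N1-C8 and N4-C9, while C8-C9 drops to a single bond and N1-N5 drops to a single bond. The varied group therefore sits directly on a reacting atom, C8, which gains the new bond to N1. Each product is a five-membered ring of N1, N5, N4, C9 and C8, with a double bond drawn between N5 and N4; in this ring, C8 bears the methyl group and the varied group, and N1 bears the methoxymethyl group.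

The kind of energy and the medium stay the same throughout: electronic energy, in the gas phase; both members' barriers are counted from the separated molecules; both levels use one set of geometries, optimised at B3LYP-D3(BJ)/def2-SVP; no lower barrier is named where the two lie within 1.0 kcal/mol. At B3LYP-D3(BJ)/def2-SVP the barrier is 11.2 kcal/mol for the acetyl member and 8.1 kcal/mol for the methylsulfonyl member; the gap is 3.1 kcal/mol, and the lower barrier is the methylsulfonyl member's. At B3LYP-D3(BJ)/def2-TZVP one finds a barrier of 16.1 kcal/mol for the acetyl member and of 15.2 kcal/mol for the methylsulfonyl member: 0.9 kcal/mol apart, and so too close to call. With the change of level the acetyl member's barrier moves by +4.9 kcal/mol and the methylsulfonyl member's by +7.1 kcal/mol; taken as the methylsulfonyl member's barrier less the acetyl member's, the gap is -3.1 kcal/mol at B3LYP-D3(BJ)/def2-SVP and -0.9 kcal/mol at B3LYP-D3(BJ)/def2-TZVP, a move of 2.2 kcal/mol. Among 648 counted pairs that 640 reactions of the class form, 4.1 kcal/mol is the median size of a barrier's move and 0.5 kcal/mol that of a gap's; eight of ten gaps move by 1.0 kcal/mol or less; where the gap is called at B3LYP-D3(BJ)/def2-SVP, in 382 pairs, the order holds at B3LYP-D3(BJ)/def2-TZVP in 316, turns in none and is too close to call in 66; the count takes in this pair too. For a further pair of this class, the estimate of the gap at B3LYP-D3(BJ)/def2-TZVP is the gap at B3LYP-D3(BJ)/def2-SVP, to within 1.0 kcal/mol in eight cases of ten; against a gap's 0.5 kcal/mol, a barrier's own median move is 4.1 kcal/mol: twice as much or more; what is counted is what the change of level does to a pair's gap, not the error of either level. This pair's gap moves by 2.2 kcal/mol, beyond the allowance of 1.0 kcal/mol; and the order that is called at B3LYP-D3(BJ)/def2-SVP cannot be called at B3LYP-D3(BJ)/def2-TZVP.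

How often such an estimate holds was counted on some computed cases of the class; for further cases it may hold less often.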